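`O=C(C[C:7](=[O:5])[CH2:2][SiH3:4])C(F)(F)F`

Read off the drawn reactant, the silyl group sits on the methylene carbon C2, and C2 is bonded to the carbonyl carbon C7, which carries O5. C7 also bears a second methylene, joined to a carbonyl group that carries the trifluoromethyl group. The step is drawn as `O=C(C[C:7](=[O:5])[CH2:2][SiH3:4])C(F)(F)F>>O=C(C[C:7]([O:5][SiH3:4])=[CH2:2])C(F)(F)F`. As drawn, from left to right, this step is a 1,3-shift of a silyl group from carbon to oxygen. In the same step, Si4-O5 forms and Si4-C2 breaks, while C2-C7 rises to a double bond and C7-O5 drops to a single bond.

From the structures alone, the forecaster pictured a cyclic transition state with silicon bridging C2 and O5. Silicon was thought to tolerate that bridging geometry comfortably. The forecaster reasoned that the tight ring would still cost energy and that the carbonyl pi bond would have to give way at that point. The forecaster expected only a small rise in the barrier from the remote trifluoroacetyl group. For the overall energy change, the forecaster reasoned that a much stronger silicon-oxygen bond would replace the silicon-carbon bond. Trading the carbonyl double bond for a weaker carbon-carbon double bond should give back part of that gain. The remote trifluoroacetyl group should add no extra stabilisation to the new double bond, and the forecaster expected a clearly downhill step.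

For the energies that follow, the level is ωB97M-V/def2-TZVP//B3LYP-D3(BJ)/def2-SVP in the gas phase and the energies are given in electronic energy, unless something else is named; a barrier is counted from the reactant at its lowest located minimum. The calculation finds a 29.7 kcal/mol barrier in electronic energy above the reactant at its lowest located minimum at ωB97M-V/def2-TZVP//B3LYP-D3(BJ)/def2-SVP in the gas phase for this saddle point. On the height of that saddle point, the blind forecast of 36.0 kcal/mol for the barrier in electronic energy above the reactant at its lowest located minimum at ωB97M-V/def2-TZVP//B3LYP-D3(BJ)/def2-SVP in the gas phase came out 6.3 kcal/mol too high.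

On the geometries optimised at B3LYP-D3(BJ)/def2-SVP, the saddle point's and those of the minima on both sides, the barrier in electronic energy above the reactant at its lowest located minimum in the gas phase comes to 33.6 kcal/mol at B3LYP-D3(BJ)/def2-SVP, 32.0 kcal/mol at B3LYP/6-31G(d), 32.6 kcal/mol at M06-2X/6-31G(d), 32.3 kcal/mol at ωB97X-D/def2-TZVP and 29.7 kcal/mol at ωB97M-V/def2-TZVP. Taken as a shift, in electronic energy in the gas phase, the change from B3LYP-D3(BJ)/def2-SVP to B3LYP/6-31G(d)//B3LYP-D3(BJ)/def2-SVP lowers the barrier, counted from the reactant at its lowest located minimum, by 1.6 kcal/mol. In the same comparison, in electronic energy in the gas phase, the change from B3LYP-D3(BJ)/def2-SVP to ωB97X-D/def2-TZVP//B3LYP-D3(BJ)/def2-SVP lowers the barrier, counted from the reactant at its lowest located minimum, by 1.3 kcal/mol.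

The path closes with a reaction energy in electronic energy between the minima at the two ends of the path at ωB97M-V/def2-TZVP//B3LYP-D3(BJ)/def2-SVP in the gas phase that comes to -8.6 kcal/mol. The same two minima have a reaction energy in electronic energy between the minima at the two ends of the path at B3LYP-D3(BJ)/def2-SVP in the gas phase that comes to -6.0 kcal/mol. The separate molecules show a reaction energy in electronic energy between the separate, relaxed molecules of the two sides at ωB97M-V/def2-TZVP//B3LYP-D3(BJ)/def2-SVP in the gas phase that comes to -7.8 kcal/mol. The blind forecast of -18.0 kcal/mol for the reaction energy in electronic energy between the separate, relaxed molecules of the two sides at ωB97M-V/def2-TZVP//B3LYP-D3(BJ)/def2-SVP in the gas phase came out 10.2 kcal/mol too low.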